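The forecaster's first thought on seeing the structures went to the electronic match of the two molecules. The step as drawn is `C[C:9](C)=[N+:8]=[N-:2].C[C:7](C1CCC1)=[CH2:6]>>C[C:9]1(C)[N:8]=[N:2][CH2:6][C@@:7]1(C)C1CCC1`. As drawn, from left to right, this step is a 1,3-dipolar cycloaddition of a diazo compound to an alkene. Partner A is `C[C:9](C)=[N+:8]=[N-:2]`, which bears N2, N8 and C9, and partner B is `[CH2:6]=[C:7](C)C1CCC1`, which bears C6 and C7. C9 carries two methyl groups and a double bond to N8, which is joined to the terminal nitrogen N2. C7 carries a methyl group and a cyclobutyl ring and is double-bonded to the methylene carbon C6. Two bonds form, C9-C7 and N2-C6. C9-N8 drops to a single bond and C7-C6 drops to a single bond. A ring of five atoms closes: C9, N8, N2, C6 and C7.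

The forecaster judged that the partners were a poor electronic match. It reasoned that the two methyl groups made partner A electron-rich, and it reasoned that the groups on C7 did the same for partner B. The forecaster inferred that neither partner carried an accepting group, and it expected a large orbital gap. The forecaster argued that joining C9 to C7 would create two adjacent quaternary centres, and it expected this to add to the barrier. The forecaster reasoned that bringing two molecules together would carry an entropic cost as well. The forecaster thought that N2 would be the more electrophilic end of the dipole because partner B was electron-rich. It expected N2 to reach toward the methylene carbon C6, and it expected the contact between C9 and C7 to stay long. The forecaster reasoned that bonding would be advanced at one end and not at the other. It judged that the exothermicity would be moderate, and it concluded that the transition state would be central.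

Now the saddle point itself. The calculation locates it with a single imaginary frequency of 428i cm-1. Of the stretching of the two forming bonds in the imaginary mode, C9-C7 makes up 53%. The new carbon-carbon contact stands at a C9-C7 distance of 2.35 Å at the transition state. The forecast of 2.45 Å for C9-C7 is 0.10 Å longer than the calculated value and counts as a hit. Across the ring, the contact between nitrogen and carbon spans an N2-C6 distance of 2.17 Å. The forecast of 2.15 Å for N2-C6 is 0.02 Å shorter than the calculated value and counts as a hit. The finished ring has a C9-C7 distance of 1.57 Å at the product end of the path and an N2-C6 distance of 1.48 Å. Along the path the bonds change in one stage.

How far have the bonds come at the saddle point? By bond order is meant the Wiberg bond order in the IAO basis, by charge the IAO charge, at B3LYP-D3(BJ)/def2-SVP. The two new bonds show a bond order of 0.33 for C9-C7 at the transition state and a bond order of 0.35 for N2-C6. Elsewhere in the ring the optimised structure has a bond order of 1.23 for C9-N8, a bond order of 1.52 for C7-C6 and a bond order of 2.25 for N8-N2. On average the two forming bonds stand at 35% of their change in bond order, alongside a synchronicity of 0.99 at the transition state. At the transition state, N2-C6 and C9-C7 are about equally far along. The bonding is thus more even than the forecaster expected when it guessed that only one end would be advanced. The blind forecast that the transition state would be central does not hold: this is an early transition state.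

What remains is the energy of the step. What follows is free energy (harmonic, 1 M) at B3LYP-D3(BJ)/def2-TZVP on geometries from B3LYP-D3(BJ)/def2-SVP in the gas phase, with each barrier counted from the separated molecules, wherever nothing else is named. The balance between the two sides is a reaction energy that comes to -8.4 kcal/mol in free energy (harmonic, 1 M) between the separate, relaxed molecules of the two sides at B3LYP-D3(BJ)/def2-TZVP//B3LYP-D3(BJ)/def2-SVP in the gas phase. For the climb to the saddle point, the calculation gives a 30.7 kcal/mol barrier in free energy (harmonic, 1 M) above the separated molecules at B3LYP-D3(BJ)/def2-TZVP//B3LYP-D3(BJ)/def2-SVP in the gas phase. The blind forecast of 32.0 kcal/mol for the barrier in free energy (harmonic, 1 M) above the separated molecules at B3LYP-D3(BJ)/def2-TZVP//B3LYP-D3(BJ)/def2-SVP in the gas phase lies 1.3 kcal/mol over the calculated value and counts as a hit. For steps of this kind the more reliable ωB97M-V/def2-TZVP puts the reaction energy about 11 kcal/mol lower than B3LYP-D3(BJ)/def2-TZVP does, which would make it about -19 kcal/mol in free energy for this step.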